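Before anything else, take a look at the two molecules on the board. The first is the ketene `CC(C)[C:3](C)=[C:1]=O`: C1 is the central carbon, doubly bonded to its oxygen and to C3, and C3 carries a methyl group and an isopropyl group. The second is the aldehyde `COC(=O)[CH:2]=[O:7]`: C2 carries one hydrogen, an ester group and the doubly bonded O7.

Which bonds have to change? Write the reaction out and you get `CC(C)[C:3](C)=[C:1]=O.COC(=O)[CH:2]=[O:7]>>COC(=O)[C@@H:2]1[C@:3](C)(C(C)C)[C:1](=O)[O:7]1`. C3-C2 forms and C1-O7 forms, while C3-C1 drops to a single bond and C2-O7 drops to a single bond. Each product is a lactone with a four-membered ring. Notice what each atom keeps: C3 still bears its methyl and isopropyl groups, C2 still bears its hydrogen and ester group, and C1 is now a carbonyl carbon joined to C3 and O7.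

Where, then, is the fork? Both paths make and change exactly these bonds. They go by the names of their products, the cis lactone `COC(=O)[C@H:2]1[O:7][C:1](=O)[C@@:3]1(C)C(C)C` and the trans lactone `COC(=O)[C@@H:2]1[O:7][C:1](=O)[C@@:3]1(C)C(C)C`, and as drawn these differ only in the arrangement at C2.

What would you expect from the structures alone? The forecaster reasoned that the ester group would end up on the same side as the isopropyl group in the cis lactone, and that it would end up on the same side as the methyl group in the trans lactone. It thought that the ester group would have to slide past whichever group on C3 came to share its side. The forecaster judged that a branched isopropyl group would be larger than a methyl group at close contact. The forecaster expected that the trans lactone path would have the lower barrier, and it guessed a figure for the gap as well.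

Barriers are counted from the separated molecules; unless something else is named they are given in electronic energy, in the gas phase, at ωB97M-V/def2-TZVP//B3LYP-D3(BJ)/def2-SVP. The blind forecast that the trans lactone path would have the lower barrier holds: the barrier in electronic energy above the separated molecules at ωB97M-V/def2-TZVP//B3LYP-D3(BJ)/def2-SVP in the gas phase on the trans lactone path, 21.2 kcal/mol, is lower than that on the cis lactone path, 22.8 kcal/mol. On the size of the gap, the blind forecast of 1.5 kcal/mol for the gap by which the trans lactone path would lie below the other, both barriers taken in electronic energy above the separated molecules at ωB97M-V/def2-TZVP//B3LYP-D3(BJ)/def2-SVP in the gas phase, came out 0.1 kcal/mol too small, which counts as a hit.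

Now leave the forecast and look at the calculation on its own terms. The barrier in electronic energy above the separated molecules at ωB97M-V/def2-TZVP//B3LYP-D3(BJ)/def2-SVP in the gas phase of the cis lactone path lies 1.6 kcal/mol above that of the trans lactone path. From these barriers, the trans lactone path is favoured over the cis lactone path, of the paths computed. What about the two products? In the calculation, the reaction energy in electronic energy between the separate, relaxed molecules of the two sides at ωB97M-V/def2-TZVP//B3LYP-D3(BJ)/def2-SVP in the gas phase on the cis lactone path, -40.3 kcal/mol, is higher than that on the trans lactone path, -41.4 kcal/mol.

Next, go to the transition states, which both have the ester carbonyl group s-trans to the reacting C2-O7 double bond. For what comes now, bond orders are Wiberg bond orders in the IAO basis, at B3LYP-D3(BJ)/def2-SVP. Where do the transition states stand on their paths? The transition state is early in both paths. And how do the two forming bonds, C3-C2 and C1-O7, compare from one path to the other? The two paths are about the same in the mean share of their change in bond order that the two forming bonds have made, the share of its change in bond order that C3-C2 has made and the share of its change in bond order that C1-O7 has made, all at the transition state. Where, then, do the two transition states part ways? In the optimised structures, the synchronicity at the transition state of the cis lactone path, 0.90, is larger than that at the transition state of the trans lactone path, 0.83.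

Finally, take the barriers at the level of the geometries, where the barrier in electronic energy above the separated molecules at B3LYP-D3(BJ)/def2-SVP in the gas phase on the cis lactone path, 18.4 kcal/mol, is higher than that on the trans lactone path, 17.2 kcal/mol.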